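`N#C[C:6](=[CH2:2])[CH-:7][N+:5]#[C:1]c1ccc(F)cc1`

How much does the barrier of this step differ from level to level when the structures stay the same?

Begin with what sits on the reacting atoms. C1 carries a fluorophenyl ring and is joined to N5 by a triple bond. N5 bears a formal positive charge. Its neighbour C7 bears one hydrogen and a formal negative charge, and C7 is joined to C6. C6 carries the cyano group and is double-bonded to C2, a methylene end. Here is the step as drawn: `N#C[C:6](=[CH2:2])[CH-:7][N+:5]#[C:1]c1ccc(F)cc1>>N#C[C:6]1=[CH:7][N:5]=[C:1](c2ccc(F)cc2)[CH2:2]1`

Reading across the arrow, the new bond is C1-C2, which links the carbon bearing the fluorophenyl ring to the methylene end. C6-C2 drops to a single bond, and C7-C6 rises to a double bond. C1-N5 is drawn triple on the left and double on the right. The product as drawn is neutral and holds a five-membered ring with one nitrogen in it.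

The step drawn here, read from left to right, is a 1,5-electrocyclisation of a C-vinyl nitrile ylide.

The saddle point and the minima on both sides were optimised at B3LYP-D3(BJ)/def2-SVP, and every other level here is a single point on those geometries. That leaves two questions. What happens to the barrier when only the basis set is exchanged, giving B3LYP-D3(BJ)/6-31G(d)? What happens when functional and basis set are both exchanged, giving ωB97X-D/6-311+G(d,p)?

For the numbers, unless the sentence names something else, read every energy as electronic energy at B3LYP-D3(BJ)/def2-SVP in the gas phase and every barrier as measured from the reactant at its lowest located minimum.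

Start with the basis set: in electronic energy in the gas phase, the change from B3LYP-D3(BJ)/def2-SVP to B3LYP-D3(BJ)/6-31G(d)//B3LYP-D3(BJ)/def2-SVP lowers the barrier, counted from the reactant at its lowest located minimum, by 1.3 kcal/mol. Now exchange both functional and basis set: in electronic energy in the gas phase, the change from B3LYP-D3(BJ)/def2-SVP to ωB97X-D/6-311+G(d,p)//B3LYP-D3(BJ)/def2-SVP moves the barrier, counted from the reactant at its lowest located minimum, by 0.7 kcal/mol: the two values count as about the same.

For the barriers themselves, one set of structures, the saddle point and the minima on both sides as optimised at B3LYP-D3(BJ)/def2-SVP, gives a barrier in electronic energy above the reactant at its lowest located minimum in the gas phase of 10.6 kcal/mol at B3LYP-D3(BJ)/def2-SVP, 9.3 kcal/mol at B3LYP-D3(BJ)/6-31G(d) and 9.9 kcal/mol at ωB97X-D/6-311+G(d,p).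

And the energy of the whole step, from reactant to product? The calculation arrives at a -46.1 kcal/mol reaction energy between the reactant and the product, each at its lowest located minimum, in electronic energy at B3LYP-D3(BJ)/def2-SVP in the gas phase. Next stands a -48.4 kcal/mol reaction energy between the reactant and the product, each at its lowest located minimum, in electronic energy at B3LYP-D3(BJ)/6-31G(d)//B3LYP-D3(BJ)/def2-SVP in the gas phase. The third entry is a -52.3 kcal/mol reaction energy between the reactant and the product, each at its lowest located minimum, in electronic energy at ωB97X-D/6-311+G(d,p)//B3LYP-D3(BJ)/def2-SVP in the gas phase.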